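`C[c:9]1[n:4][n:8][n:3](-c2ccc(C#N)cc2)[n:2]1`

A methyl group sits on C9 of the tetrazole, and on N3 sits a benzene ring that carries a cyano group at the position opposite that nitrogen: `C[c:9]1[n:4][n:8][n:3](-c2ccc(C#N)cc2)[n:2]1>>C[C:9]#[N+:2][N-:3]c1ccc(C#N)cc1.[N:4]#[N:8]`. As drawn, from left to right, this step is a loss of dinitrogen from a 2,5-disubstituted tetrazole to a nitrile imine.

The five-membered ring of the reactant holds one carbon and four nitrogens. Read around from C9, the atoms run N4, N8, N3, N2 and back to C9. C9 is therefore bonded to N2 and N4, and N3 is bonded to N2 and N8. Within the ring, C9 and N3 alone bear a substituent; N2, N4 and N8 bear none. No ring atom carries a formal charge as drawn.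

Two bonds break, C9-N4 and N3-N8, and these two bonds share no atom. Cutting both divides the ring into two fragments: N4 with N8, and C9 with N2 and N3. No bond forms as drawn. The bond N8-N4, a ring bond in the reactant, is the triple bond of the dinitrogen molecule on the product side. The other product is an open chain in which C9-N2 is drawn as a triple bond. C9 bears the methyl group, N2 bears a formal positive charge and remains bonded to N3, and N3 bears a formal negative charge and the benzene ring.

The methyl group, the benzene ring and the cyano group are drawn alike on both sides, and none of their bonds stands among the bonds that change. The drawn equation presents the two ends of the step and leaves the sequence of these changes open.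

B3LYP-D3(BJ)/def2-SVP for energies, geometries and harmonic frequencies alike, an ideal gas at 298.15 K and 1 atm; in this class one molecule passes through the saddle point, and barriers count from the minimum at the reactant end of the path. Added here are the changes in zero-point energy and thermal enthalpy and the entropy term, which is minus the temperature times the change in entropy. 36.8 kcal/mol in electronic energy, 32.6 kcal/mol in free energy: a correction of -4.2 kcal/mol. By itself the entropy term is -1.4 kcal/mol: on one molecule's way to the saddle point, translation and nearly all rotation stay as they were. 56 reactions counted for the class: a median correction of -4.3 kcal/mol, four in five between -4.9 kcal/mol and -3.9 kcal/mol; here it lies inside that range. A margin of 0.6 kcal/mol around the electronic barrier less 4.3 kcal/mol took in at least four in five of these reactions: keep it for a further reaction. Here: 36.8 kcal/mol less 4.3 kcal/mol leaves 32.5 kcal/mol, against 32.6 kcal/mol computed: 0.1 kcal/mol apart, inside the margin.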